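`CC(C)[S@@:1](=[O:7])[S:4][CH2:2]c1ccc(Br)cc1`

Start with what sits where in the drawing. S1 carries an isopropyl group and the oxygen O7, which is drawn double-bonded to it, and S1 is also bonded to a second sulfur, S4. S4 is bonded to C2, a benzylic methylene carbon with a para-bromophenyl ring on it, and H2 is one of the two hydrogens on C2. The reaction as drawn is `CC(C)[S@@:1](=[O:7])[S:4][CH2:2]c1ccc(Br)cc1>>CC(C)[S:1][OH:7].Brc1ccc([CH:2]=[S:4])cc1`. The step drawn here, read from left to right, is a syn elimination of a thiosulfinate over five centres, giving a thiocarbonyl compound and a sulfenic acid.

Now read the two sides against each other. On the left O7 bears no hydrogen, and on the right it holds the former H2. So H2-O7 forms, H2-C2 breaks and S4-S1 breaks. C2-S4 rises to a double bond, and S1-O7 drops to a single bond. The isopropyl group stays on S1 in the sulfenic acid, and the bromophenyl ring stays on C2 in the thiocarbonyl compound. The reacting atoms form a ring of five atoms at the transition state. What the drawing leaves open is how these changes are timed and how much energy they take.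

Two conventions for reading the path come next. By bond order is meant the Wiberg bond order in the IAO basis, by charge the IAO charge. Unless something else is named, an energy here is an electronic energy at B3LYP-D3(BJ)/def2-SVP in the gas phase and a barrier is counted from the minimum at the reactant end of the path.

Where does the transition state lie? The transition state comes at 47% of the stretch of the path in which the bonds change. How far have the three bonds gone in bond order at that point? The three forming and breaking bonds have made 51% of their change in bond order at the transition state, on average: by that measure (under 40% early, over 60% late) it is central; where it lies on the way, in per cent of the stretch, is another measure. Now look at H2 between C2 and O7, and at S4-S1: the point at 47% of the stretch of the path in which the bonds change has an electronic energy at B3LYP-D3(BJ)/def2-SVP in the gas phase of 14.5 kcal/mol above the minimum at the reactant end of the path, with 1.23 Å for H2-O7 (bond order 0.45), 1.37 Å for H2-C2 (0.43), 2.55 Å for S4-S1 (0.45). The climb of the step comes to a barrier of 14.5 kcal/mol at B3LYP-D3(BJ)/def2-SVP in the gas phase, in electronic energy, above the minimum at the reactant end of the path. Right beside it stands a barrier of 24.5 kcal/mol at ωB97M-V/def2-TZVP//B3LYP-D3(BJ)/def2-SVP in the gas phase, in electronic energy, above the minimum at the reactant end of the path.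

Do H2-C2 and H2-O7 change together or one after the other? Along the path H2-C2 and H2-O7 change together. And where along the stretch does S4-S1 get to the middle of its change? S4-S1 reaches half of its change at 48% of the stretch of the path in which the bonds change.

Then turn to H2-O7, H2-C2 and S4-S1 once more: the point at 98% of the stretch of the path in which the bonds change has an electronic energy at B3LYP-D3(BJ)/def2-SVP in the gas phase of 6.3 kcal/mol above the minimum at the reactant end of the path, with 0.99 Å for H2-O7 (bond order 0.79), 1.98 Å for H2-C2 (0.07), 2.85 Å for S4-S1 (0.17). For the step as a whole the calculation gives a reaction energy of 4.9 kcal/mol at B3LYP-D3(BJ)/def2-SVP in the gas phase, in electronic energy, between the minima at the two ends of the path. Oxidised sulfur needs a larger basis than def2-SVP. With the geometries unchanged, a better level, ωB97M-V/def2-TZVP, gives this step a reaction energy of +15.0 kcal/mol.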